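Start with what sits on the reacting atoms, as drawn: `C=C/[CH:4]=[N+:1](/C)[O-:7].COC[N:2]=[CH2:5]>>C=C[C@H:4]1[N:1](C)[O:7][CH2:5][N:2]1COC`. As drawn, from left to right, this step is a 1,3-dipolar cycloaddition of a nitrone to an imine. The nitrone carries a vinyl group and one hydrogen on C4, which is double-bonded to N1. N1 bears a methyl group and the formal positive charge, and O7 bears the formal negative charge. The imine has the methoxymethyl group on N2, and the atom across its double bond, C5, is a methylene end with two hydrogens. Two bonds form: C4-N2 and O7-C5. C4-N1 drops to a single bond, and N2-C5 drops to a single bond. The product shows no formal charges. Its five-membered ring runs C4, N1, O7, C5, N2. C4 is the one stereocentre drawn in the product, bearing the vinyl group, one hydrogen, N1 and N2. At the saddle point the reacting atoms form a ring of five atoms, and the shape there is exo. A solvent model enters by single points alone, on the geometries optimised in the gas phase; barriers are heights above the separated molecules; the barriers told here are electronic energies, all at B3LYP-D3(BJ)/def2-SVP. From the gas phase to a conductor-like polarizable continuum model of acetonitrile this step's barrier goes from 12.4 kcal/mol to 16.9 kcal/mol, a shift of +4.5 kcal/mol with the change of medium. Across the 63 steps counted in this class, the median shift of the barrier is +3.7 kcal/mol; eight of ten lie between +2.4 kcal/mol and +4.8 kcal/mol; this step, itself counted, lies within that span. If a further step of this class is in question, the class's rule gives that step's barrier in the conductor-like model of acetonitrile as the one in the gas phase plus 3.7 kcal/mol; the margin on that is 1.3 kcal/mol, the farthest that the span runs from its median; the margin speaks of the shift alone and leaves open whether the continuum model is right. On the present step 12.4 kcal/mol plus 3.7 kcal/mol comes out at 16.1 kcal/mol; in the conductor-like model of acetonitrile the calculation finds 16.9 kcal/mol, a distance of 0.8 kcal/mol, inside the margin; the barrier in the gas phase, left as it is, lies 4.5 kcal/mol from the value computed in the conductor-like model of acetonitrile.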